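Exam question: in the step `C[c:9]1[n:5][n:11][cH:10][n:7][n:6]1.C[C:2](C1CC1)=[CH2:3]>>C[C@:9]12[N:5]=[N:11][C@H:10]([N:7]=[N:6]1)[CH2:3][C@:2]2(C)C1CC1`, which bonds change, and how high is the barrier?

Two new bonds have to be made: C9-C2 and C10-C3. No bond has to be broken outright in this step; everything else that changes is a bond order. C9 and C10 are the two carbons of the six-membered tetrazine ring, and they stand opposite each other: C9 carries the methyl group, C10 carries a hydrogen. Two nitrogen pairs link them, N5 with N11 on one side and N6 with N7 on the other. C2 and C3 are the two ends of the alkene: C2 carries a methyl group and the cyclopropyl group, and C3 is the methylene end.

The drawn product joins C9 to C2 and C10 to C3, so the alkene spans the ring from carbon to carbon. The alkene's double bond is spent: C2-C3 drops to a single bond. The ring carbons give up their double bonds as well: C9-N5 and C9-N6 each drop to a single bond, and N7-C10 and N11-C10 each drop to a single bond. That leaves the nitrogens to pair up: N5-N11 rises to a double bond, and N6-N7 rises to a double bond.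

The result is a bridged bicycle with C9 and C10 as bridgeheads and three bridges of two atoms each: N5 and N11, N6 and N7, C2 and C3. C9 now bears the methyl group, N5, N6 and C2; C10 bears its hydrogen, N11, N7 and C3. C2 ends up with four carbon neighbours: its methyl group, the cyclopropyl group, C3 and C9. All four ring nitrogens are still present in this product.

What remains is the height of the barrier to this addition. Energies are electronic, at B3LYP-D3(BJ)/def2-SVP; the barrier is counted from the complex of the two partners; each number in a solvent rests on single points at the gas-phase geometries and is set against the gas phase; 0.5 kcal/mol or less counts as about the same. For the step as drawn, the calculation finds a barrier of 18.3 kcal/mol in the gas phase. With the conductor-like model, acetonitrile lowers the barrier by 2.6 kcal/mol; toluene lowers it by 1.3 kcal/mol. The cyclopropyl group on C2 stands unchanged in the drawn product. With SMD, acetonitrile lowers the barrier by 1.5 kcal/mol; toluene raises it by 0.5 kcal/mol: the second counts as about the same as in the gas phase. The two continuum models part most for toluene: SMD gives a barrier 1.8 kcal/mol higher than the conductor-like model. By charge is meant the IAO charge. The labelled atoms are the ring carbons C9 and C10, the ring nitrogens N5, N6, N7 and N11, and the alkene carbons C2 and C3; at them C9-C2 and C10-C3 form, C2-C3 and the four carbon-nitrogen ring bonds drop to single bonds, and N5-N11 and N6-N7 rise to double bonds. At the transition state the labelled atoms bear about as much charge, signs aside, as at the reactant end of the path. Take 100 steps computed alike whose labelled atoms bear about as much charge, signs aside, at the transition state: acetonitrile in the conductor-like model lowers the barrier in 51 of them, leaves it about the same in 33 and raises it in 16; this step is among the 51 with the lower barrier; in SMD acetonitrile lowers this step's barrier.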